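I start with what is drawn: `N#C[C:9]1=[C:2](c2ccccc2F)[C@H:5]2O[C@@H:1]1[CH:3]=[CH:8]2`. Two bridgehead carbons, C1 and C5, are tied together by an oxygen. C1 is bonded to C9, and C9 bears the cyano group. C5 is bonded to C2, and C2 bears the fluorophenyl group. A double bond joins C9 and C2. That two-carbon bridge carries both groups. A second two-carbon bridge also spans the bridgeheads, with C3 on C1 and C8 on C5. It has a double bond too, and its carbons carry hydrogens alone. I now have one bare bridge and one substituted bridge on the same oxygen-tied frame.

Which bonds can go? I see two answers, and I write each out.

One fork is `N#C[C:9]1=[C:2](c2ccccc2F)[C@H:5]2O[C@@H:1]1[CH:3]=[CH:8]2>>N#C[c:9]1[c:2](-c2ccccc2F)[cH:5]o[cH:1]1.[CH:8]#[CH:3]`. Here C1-C3 and C5-C8 break. The bare bridge leaves as acetylene. A furan stays behind, with the cyano and fluorophenyl groups on adjacent carbons.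

The other fork is `N#C[C:9]1=[C:2](c2ccccc2F)[C@@H:5]2O[C@H:1]1[CH:3]=[CH:8]2>>N#C[C:9]#[C:2]c1ccccc1F.o1[cH:5][cH:8][cH:3][cH:1]1`. Here C1-C9 and C5-C2 break. The substituted bridge leaves as an alkyne that carries both groups. The furan left behind has no substituent at all. The reactants drawn in the two forks are mirror images, but either enantiomer can take either path.

What should separate the two forks? The forecaster reasoned that both were retro-Diels-Alder cycloreversions and that each would gain a furan. It reasoned that the groups at the ends of the stretching bonds would be the deciding factor. In the second fork those ends would be C9 and C2. The forecaster pictured partial radical and zwitterionic character developing there. It thought that the cyano group and the aryl ring would stabilize such character strongly. In the first fork the ends would be C3 and C8, and the forecaster thought that their hydrogens would offer no such help. The forecaster expected that the loss of the substituted bridge would have the lower barrier, by a moderate margin.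

What follows is electronic energy at ωB97M-V/def2-TZVP on geometries from B3LYP-D3(BJ)/def2-SVP in the gas phase wherever nothing else is named, with each barrier counted from the reactant at its lowest located minimum. The blind forecast that the loss of more substituted bridge path would have the lower barrier holds: the barrier in electronic energy above the reactant at its lowest located minimum at ωB97M-V/def2-TZVP//B3LYP-D3(BJ)/def2-SVP in the gas phase on the loss of less substituted bridge path, 43.1 kcal/mol, is higher than that on the loss of more substituted bridge path, 40.1 kcal/mol. On the size of the margin, the blind forecast of 4.0 kcal/mol for the gap by which the loss of more substituted bridge path would lie below the other, both barriers taken in electronic energy above the reactant at its lowest located minimum at ωB97M-V/def2-TZVP//B3LYP-D3(BJ)/def2-SVP in the gas phase, came out 1.0 kcal/mol too large, which counts as a hit.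

Now I walk each path to its transition state. Bond orders are Wiberg bond orders in the IAO basis, at B3LYP-D3(BJ)/def2-SVP. I take the path that expels acetylene. C5-C8 has made 61% of its change in bond order at the transition state of the loss of less substituted bridge path, and C1-C3 has made 60% of its change in bond order. At the transition state of the loss of less substituted bridge path, C5-C8 and C1-C3 are about equally far along.

Next I take the path that expels the alkyne. C5-C2 has made 55% of its change in bond order at the transition state of the loss of more substituted bridge path, and C1-C9 has made 66% of its change in bond order.

Time to commit on the pair. The loss of more substituted bridge path is favoured over the loss of less substituted bridge path, of the paths computed. In the calculation, the barrier in electronic energy above the reactant at its lowest located minimum at ωB97M-V/def2-TZVP//B3LYP-D3(BJ)/def2-SVP in the gas phase of the loss of more substituted bridge path lies 3.0 kcal/mol below that of the loss of less substituted bridge path.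

What sets the two transition states apart? I ask about position along the path. The transition state is late in both paths. The mean share of their change in bond order that the two breaking bonds have made at the transition state of the loss of less substituted bridge path, 61%, and that at the transition state of the loss of more substituted bridge path, 61%, are about the same. Then I ask about the balance between the two breaking bonds. The synchronicity at the transition state of the loss of less substituted bridge path, 0.99, is larger than that at the transition state of the loss of more substituted bridge path, 0.91.

And the two product sides? The reaction energy in electronic energy between the separate, relaxed molecules of the two sides at ωB97M-V/def2-TZVP//B3LYP-D3(BJ)/def2-SVP in the gas phase on the loss of less substituted bridge path, 19.6 kcal/mol, and that on the loss of more substituted bridge path, 19.0 kcal/mol, are about the same.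

I also want the barriers at the level used for the geometries. The barrier in electronic energy above the reactant at its lowest located minimum at B3LYP-D3(BJ)/def2-SVP in the gas phase on the loss of more substituted bridge path, 32.8 kcal/mol, is lower than that on the loss of less substituted bridge path, 39.1 kcal/mol.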